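An acetyl group, a methyl group and two cyano groups are the substituents in the reaction as drawn: `CC(=O)[C:4]1=[CH:1][CH2:7][CH2:11][CH:10]=[C:9]1C.N#C/[CH:12]=[CH:2]/C#N>>CC(=O)[c:4]1[cH:1][cH:7][cH:11][cH:10][c:9]1C.N#C[CH2:12][CH2:2]C#N`. The step drawn here, read from left to right, is a transfer of two hydrogens from a dihydroarene to an alkene, drawn as one step.

Where do the two hydrogens start? The first reactant, `CC(=O)[C:4]1=[CH:1][CH2:7][CH2:11][CH:10]=[C:9]1C`, is a ring of six carbons. It has one double bond between C4 and C1 and another between C10 and C9. The acetyl group stands on C4 and the methyl group on C9, while C1 and C10 each bear one hydrogen. The two methylene carbons, C7 and C11, are bonded to each other. C7 is also bonded to C1 and carries H7 beside a further hydrogen, and C11 is also bonded to C10 and carries H11 beside a further hydrogen.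

Where do they arrive? The second reactant, `N#C/[CH:12]=[CH:2]/C#N`, has a double bond between C12 and C2. Each of these carbons bears one hydrogen and one cyano group, and the two cyano groups are trans as drawn.

Which bonds change? H7-C7 and C11-H11 break, while H7-C12 and H11-C2 form. C12-C2 drops to a single bond, and C7-C11 gains double-bond character.

What is new in the products? The ring of `CC(=O)[c:4]1[cH:1][cH:7][cH:11][cH:10][c:9]1C` is now a benzene ring, with one hydrogen each on C7 and C11. In `N#C[CH2:12][CH2:2]C#N`, C12 and C2 each bear two hydrogens and one cyano group.

Barriers from the separated molecules, in electronic energy, in the gas phase, on geometries optimised at B3LYP-D3(BJ)/def2-SVP. From B3LYP-D3(BJ)/def2-SVP to ωB97M-V/def2-TZVP this step's barrier goes from 19.6 kcal/mol to 31.0 kcal/mol: by +11.4 kcal/mol. The class's own record, 50 steps computed alike: a median move of +11.4 kcal/mol, eight of ten from +10.8 kcal/mol to +12.1 kcal/mol: this step lies inside that span. For a next step computed alike, put the ωB97M-V/def2-TZVP barrier at the B3LYP-D3(BJ)/def2-SVP barrier plus the class's median, allowance 0.7 kcal/mol: eight of ten or more of the steps counted came within the allowance. With nothing added this step's barriers at B3LYP-D3(BJ)/def2-SVP and at ωB97M-V/def2-TZVP lie 11.4 kcal/mol apart; the class's median added gives a sum of 31.0 kcal/mol, 0.0 kcal/mol away: within the allowance. This step does not belong to the 50 steps counted.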